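The two reactions share one diene, `C=C/C=C/C`, and differ only in the aldehyde that meets it: `O=CC(F)F` in the difluoromethyl member and `O=Cc1ccccc1Cl` in the 2-chlorophenyl member. The difluoromethyl member is drawn in full as `C/[CH:1]=[CH:6]/[CH:4]=[CH2:7].FC(F)[CH:3]=[O:9]>>C[C@H:1]1[CH:6]=[CH:4][CH2:7][C@@H:3](C(F)F)[O:9]1`. C1 bears the methyl group of the diene and C7 is its methylene end, while C3 and O9 are the carbon and oxygen of the carbonyl. Two bonds form, C7-C3 and C1-O9. C3-O9 drops to a single bond, C7-C4 and C6-C1 drop to single bonds, and C4-C6 rises to a double bond. The product is a six-membered ring holding one oxygen. The group that varies stands on C3, an atom that gains a bond.

From the structures alone, the forecaster reasoned that the rate would depend mainly on how low the empty orbital of the carbonyl lay. The difluoromethyl group was expected to pull electron density out of the carbonyl and to lower that orbital. The forecaster thought the 2-chlorophenyl group weaker in this respect. Its ring was expected to conjugate with the carbonyl and to stabilise the aldehyde. The forecaster concluded that the difluoromethyl member would have the lower barrier and guessed a size for the gap.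

Unless something else is named, barriers are counted from the separated molecules and given in electronic energy, in the gas phase, at ωB97M-V/def2-TZVP//B3LYP-D3(BJ)/def2-SVP. On the direction of the difference, the blind forecast that the difluoromethyl member would have the lower barrier holds: the barrier in electronic energy above the separated molecules at ωB97M-V/def2-TZVP//B3LYP-D3(BJ)/def2-SVP in the gas phase for the 2-chlorophenyl member, 19.9 kcal/mol, is higher than that for the difluoromethyl member, 15.9 kcal/mol. The blind forecast of 5.0 kcal/mol for the gap by which the difluoromethyl member would lie below the other, both barriers taken in electronic energy above the separated molecules at ωB97M-V/def2-TZVP//B3LYP-D3(BJ)/def2-SVP in the gas phase, came out 1.0 kcal/mol too large, which counts as a hit. In the calculation, the barrier in electronic energy above the separated molecules at ωB97M-V/def2-TZVP//B3LYP-D3(BJ)/def2-SVP in the gas phase of the difluoromethyl member lies 4.0 kcal/mol below that of the 2-chlorophenyl member. A second pair of barriers stands beside these: the barrier in electronic energy above the separated molecules at B3LYP-D3(BJ)/def2-SVP in the gas phase for the 2-chlorophenyl member, 15.3 kcal/mol, is higher than that for the difluoromethyl member, 10.5 kcal/mol. Where the step ends belongs here as well: the reaction energy in electronic energy between the separate, relaxed molecules of the two sides at ωB97M-V/def2-TZVP//B3LYP-D3(BJ)/def2-SVP in the gas phase for the 2-chlorophenyl member, -27.8 kcal/mol, is higher than that for the difluoromethyl member, -35.2 kcal/mol.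

Each transition state is endo, with the reacting atoms in a ring of six. The charges are IAO charges and the bond orders are of Wiberg's kind, in the IAO basis, at B3LYP-D3(BJ)/def2-SVP. C3 carries the changed group, and the bond reaching it is C7-C3. The next question is how far that bond has come, and what the reacting atoms carry in charge. The two members are about the same in the share of its change in bond order that C7-C3 has made, the charge on C7, the charge on C1, the charge on C3 and the charge on O9, all at the transition state. The other forming bond, C1-O9, joins C1 to O9, the atom next to C3. For this bond, the share of its change in bond order that C1-O9 has made at the transition state of the difluoromethyl member, 29%, is smaller than that at the transition state of the 2-chlorophenyl member, 40%. Within one member the two forming bonds can also be set side by side: at the transition state of the difluoromethyl member, C7-C3 is further along than C1-O9.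

Does the share of change made by C1-O9 go along with the barrier in this pair?

In this pair the lower barrier in electronic energy above the separated molecules at ωB97M-V/def2-TZVP//B3LYP-D3(BJ)/def2-SVP in the gas phase goes with the smaller share of its change in bond order that C1-O9 has made at the transition state.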